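The forecaster could see the structures and the bonds that change. It could see no number of the calculation. I start from the same place and write the step down: `c1(CNC(=O)[C@H]2Cc3c(cccc3)CN2C(c2[c:1]([cH:9][c:3](c(c2)Cl)O)O)=O)ccc(cc1)C.[C:4](F)(F)F>>c1c(CNC(=O)[C@H]2Cc3ccccc3CN2C(=O)C2[C:1](O)[C@@H:9]([C:4](F)(F)F)[C:3](=C(C=2)Cl)O)ccc(c1)C`

I read the drawing. In the substrate C9 is a ring carbon with one hydrogen, and it stands between C1 and C3. Each of those two carries a hydroxyl group. C9-C4 forms. Nothing breaks. C9-C1 drops to a single bond. C3-C9 drops to a single bond. In the product C1 is drawn as the radical carbon.

The step is an addition of a small carbon radical to a carbon of a six-membered aromatic ring.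

Now the forecast. The forecaster reasoned that the trifluoromethyl radical is strongly electrophilic. It reasoned that C9 would be the most electron-rich position of the ring because both hydroxyl oxygens would donate into it. It expected the unpaired spin of the adduct to sit largely on C1, C3 and the carbon para to C9. It expected the hydroxyl groups to stabilise that radical directly. The forecaster judged that the chlorine and the amide carbonyl would temper the activation only modestly. The forecaster concluded that the polar match and the high exothermicity should give a very early transition state. It expected a small barrier, low but positive. It expected the forming bond to remain long at the saddle point, well beyond a normal single bond.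

I turn to the calculation, and I need an energy. The zero is the separate molecules, in gas-phase electronic energy. Both energies and geometries come from a neural network potential, OrbMol v2.

The height comes first. The addition faces a 2.1 kcal/mol barrier. The blind forecast of 2.5 kcal/mol for the barrier ended up 0.4 kcal/mol too high. The path was traced from a single initial conformer.

Next I take the balance of the step. The addition carries a reaction energy of -23.5 kcal/mol, between the separate, relaxed molecules of the two sides.

Now the geometry, and I begin with the two ring bonds at C9. The substrate side shows C9-C1 of length 1.39 Å at the reactant end and C3-C9 at 1.38 Å at the path's reactant end. Next I read C9-C1 at 1.42 Å at the saddle point and C3-C9 at 1.41 Å in the transition state. Then come C9-C1 at 1.51 Å at the path's product end and C3-C9 at 1.50 Å at the product end.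

One bond remains, the new one. I read C9-C4 at 1.54 Å at the path's product end. Beside it stands C9-C4 at 2.20 Å in the transition structure. The forecast of 2.32 Å for C9-C4 lay 0.12 Å too long. The potential was trained to match ωB97M-V/def2-TZVPD. To agree with DFT on like steps, the energy of the separated reactants was raised by four tenths of a kcal/mol.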